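Start with what is drawn. The nucleophile is methoxide, `C[O-:4]`, whose charged oxygen is O4. The other partner is `FC(F)(F)[C@H]1[CH2:6][O:8]1`, a three-membered ring made of one oxygen and two carbons. One ring carbon is a methylene, C6, carrying only hydrogens besides its two ring neighbours. The other ring carbon is the stereocentre and carries the trifluoromethyl group. O8 is the ring oxygen, bonded to both carbons.

The product is `C[O:4][CH2:6][C@H](C(F)(F)F)[O-:8]`. Reading it against the starting materials, O4-C6 forms and C6-O8 breaks. The attack goes to the methylene end of the ring, the stereocentre keeps all of its four neighbours, and the negative charge ends up on O8, on the carbon next to the trifluoromethyl group. The whole reaction is `C[O-:4].FC(F)(F)[C@H]1[CH2:6][O:8]1>>C[O:4][CH2:6][C@H](C(F)(F)F)[O-:8]`.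

That leaves several things open. How high is the climb from the paired-up reactants? Where along the bond changes does the top sit? How long are the two carbon-oxygen contacts at C6 on the way up, and how long are they near the product end? Does anything interrupt the path between the two ends?

Two conventions are needed to read what comes next. On the energies, what follows is electronic energy at B3LYP-D3(BJ)/ma-def2-SVP (with p functions on hydrogen) in a conductor-like polarizable continuum model of methanol wherever nothing else is named, with each barrier counted from the complex of the two partners; the geometries were optimised in that medium too. On the bonds, the bond orders are of Wiberg's kind, in the IAO basis.

On the last question, the path has a single stage.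

Now walk along it from the reactant side. The thing to watch on the climb is C6, with the incoming O4 on one hand and the ring oxygen O8 on the other. In the calculation, 26% into the stretch of the path in which the bonds change, the electronic energy at B3LYP-D3(BJ)/ma-def2-SVP (with p functions on hydrogen) in a conductor-like polarizable continuum model of methanol stands at 5.8 kcal/mol above the complex of the two partners; O4-C6 is 2.30 Å long (bond order 0.13), C6-O8 is 1.60 Å long (0.75).

Next comes the top of the hill. For its location, the transition state comes at 38% of the stretch of the path in which the bonds change, and judged by how far the bond changes have come, the transition state is early. The computed path tops out at a barrier in electronic energy above the complex of the two partners at B3LYP-D3(BJ)/ma-def2-SVP (with p functions on hydrogen) in a conductor-like polarizable continuum model of methanol that comes to 7.2 kcal/mol. A single-point check on the same geometries yields a barrier in electronic energy above the complex of the two partners at ωB97M-V/def2-TZVP//B3LYP-D3(BJ)/ma-def2-SVP (with p functions on hydrogen) in a conductor-like polarizable continuum model of methanol that comes to 7.6 kcal/mol.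

How does each of the two bonds move through its own change? For the bond being made, O4-C6 reaches half of its change at 57% of the stretch of the path in which the bonds change. For the ring bond, C6-O8 reaches half of its change at 48% of that stretch.

What remains is the product end. Look at the same two contacts at C6 again, and at where the energy stands relative to the starting complex once the ring is open and O8 carries the charge. Close to the end, 97% into the stretch of the path in which the bonds change, the electronic energy at B3LYP-D3(BJ)/ma-def2-SVP (with p functions on hydrogen) in a conductor-like polarizable continuum model of methanol stands at 27.6 kcal/mol below the complex of the two partners; O4-C6 is 1.56 Å long (bond order 0.88), C6-O8 is 2.25 Å long (0.11).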